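Bonds to make in `C1CC[C:2](=[CH2:9])[C:3](=[CH2:4])C1.C[C:8](C)=[S:5]>>C[C:8]1(C)[CH2:4][C:3]2=[C:2](CCCC2)[CH2:9][S:5]1`: C4-C8 and C9-S5. Outright breaks, as drawn: none. C4-C3 drops to a single bond, C2-C9 drops to a single bond and C8-S5 drops to a single bond, while C3-C2 rises to a double bond. Reading the structures: C4 and C9 are the two methylene ends on the six-membered carbon ring, C8 carries two methyl groups, and S5 is the sulfur on C8. C4 joins C8 and C9 joins S5, so a new six-membered ring closes through C8, C4, C3, C2, C9 and S5, sharing C3-C2 with the carbon ring.

As drawn, from left to right, this step is a hetero-Diels-Alder reaction of a diene with a thiocarbonyl compound.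

The saddle point and the minima on both sides were optimised at B3LYP-D3(BJ)/def2-SVP. Every other level here is a single point on those geometries. Open questions for later me: how high is the barrier to closing this ring? What does swapping the basis set alone do to that number? What does swapping functional and basis set together do to it? Shifts first, barriers behind them.

The level is B3LYP-D3(BJ)/def2-SVP in the gas phase, the energies are given in electronic energy and a barrier is counted from the separated molecules, unless something else is named. For the level that swaps the basis set and keeps the rest, set against B3LYP-D3(BJ)/def2-SVP, B3LYP-D3(BJ)/6-31G(d)//B3LYP-D3(BJ)/def2-SVP moves the barrier, counted from the separated molecules, by 0.0 kcal/mol: the two values count as about the same; both barriers are in electronic energy in the gas phase. For the first level that swaps both functional and basis set, set against B3LYP-D3(BJ)/def2-SVP, M06-2X/def2-TZVP//B3LYP-D3(BJ)/def2-SVP raises the barrier, counted from the separated molecules, by 6.6 kcal/mol; both barriers are in electronic energy in the gas phase. For the second such level, set against B3LYP-D3(BJ)/def2-SVP, ωB97M-V/def2-TZVP//B3LYP-D3(BJ)/def2-SVP raises the barrier, counted from the separated molecules, by 7.5 kcal/mol; both barriers are in electronic energy in the gas phase.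

Now the barriers themselves. Keeping the structures of the saddle point and of the minima on both sides as B3LYP-D3(BJ)/def2-SVP gave them, the barrier in electronic energy above the separated molecules in the gas phase is 5.4 kcal/mol at B3LYP-D3(BJ)/def2-SVP, 5.4 kcal/mol at B3LYP-D3(BJ)/6-31G(d), 12.0 kcal/mol at M06-2X/def2-TZVP and 12.9 kcal/mol at ωB97M-V/def2-TZVP.

The two ends of the step get their own energies as well, taken level by level in the same order. The geometry's own level has a -39.6 kcal/mol reaction energy in electronic energy between the separate, relaxed molecules of the two sides at B3LYP-D3(BJ)/def2-SVP in the gas phase. With the swapped basis set comes a -39.0 kcal/mol reaction energy in electronic energy between the separate, relaxed molecules of the two sides at B3LYP-D3(BJ)/6-31G(d)//B3LYP-D3(BJ)/def2-SVP in the gas phase. Next stands a -39.1 kcal/mol reaction energy in electronic energy between the separate, relaxed molecules of the two sides at M06-2X/def2-TZVP//B3LYP-D3(BJ)/def2-SVP in the gas phase. The final entry in my notes is a -40.6 kcal/mol reaction energy in electronic energy between the separate, relaxed molecules of the two sides at ωB97M-V/def2-TZVP//B3LYP-D3(BJ)/def2-SVP in the gas phase.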